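How near can somebody come to this transition state by looking at the structures alone?

Let us begin with what the forecaster could see and what it could not. It had the two structures in front of it, the bonds that change, the level of the calculation, the medium and the question being asked. It had no energy, no length, no bond order and no charge from the calculation. Stand in that same place for a moment and look at the step as drawn: `F[C:2]([CH:9]=[CH2:1])=[CH2:5].O=C[C:6](F)=[CH2:7]>>O=C[C@@:6]1(F)[CH2:1][CH:9]=[C:2](F)[CH2:5][CH2:7]1`.

The step drawn here, read from left to right, is a Diels-Alder reaction.

Partner A is `[CH2:1]=[CH:9][C:2](=[CH2:5])F`, which bears C1, C2, C5 and C9, and partner B is `[CH2:7]=[C:6](F)C=O`, which bears C6 and C7. Now follow the labels. On partner A, C1 and C5 are the two methylene ends, C2 carries a fluorine, and C9 links C1 to C2. On partner B, C6 carries a fluorine and the formyl group, and C7 is the methylene end. Two bonds form, C1-C6 and C5-C7, and they close a six-membered ring. C9-C2 rises to a double bond. C1-C9 and C2-C5 each drop to a single bond. C6-C7 drops to a single bond as well. In the product, C6 sits in the ring between C1 and C7 and still carries its fluorine and the formyl group.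

The forecaster reasoned that the formyl group would pull electron density away from C7. It reasoned that C7 would be the site that C5 attacks first. The forecaster thought that the fluorine on C6 would hold back C1-C6 along with the formyl group. The forecaster concluded that C1-C6 would form late and stay long at the transition state. C5-C7 should by then be the bond with the greater advance.

The forecaster assumed a simpler pair of the same kind as its starting point for the barrier. It argued that bringing two molecules together would add an entropic cost. It judged that the fluorine on partner A would deactivate that partner mildly. Building the fluorinated quaternary carbon at C6 should cost a little as well. The forecaster inferred its free-energy barrier from these items. The reaction should be strongly exothermic. The forecaster reasoned that the forming bonds would still be long at the saddle point. The forecaster concluded from both that the transition state would be early.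

Now to the calculation, one bond at a time. Take the bond to C1: the path ends with a C1-C6 distance of 1.53 Å at the product end of the path, and the optimised saddle point has a C1-C6 distance of 2.60 Å at the transition state. The forecast of 2.52 Å for C1-C6 came out 0.08 Å too short, which counts as a hit. The other new bond ends the path with a C5-C7 distance of 1.53 Å at the product end of the path, and the same saddle point has a C5-C7 distance of 2.04 Å at the transition state. The forecast of 2.12 Å for C5-C7 came out 0.08 Å too long, which counts as a hit.

Next come the bond orders. Charges are IAO charges and bond orders are Wiberg bond orders in the IAO basis, at B3LYP-D3(BJ)/def2-SVP. The two forming bonds stand at a C1-C6 bond order of 0.19 at the transition state and a C5-C7 bond order of 0.47. Inside partner A the saddle point has a C9-C2 bond order of 1.30, a C1-C9 bond order of 1.62 and a C2-C5 bond order of 1.40. Partner B shows a C6-C7 bond order of 1.41. Read as progress, C1-C6 has covered 19% of the way to its product bond order, and C5-C7 has covered 47% of the way to its product bond order. The two forming bonds have made 33% of their change in bond order on average. As for where the saddle point lies along the path, the blind forecast that the transition state would be early holds: the saddle point is early. Between the partners, partner A has given up 0.14 e of charge at the transition state, and partner B has taken up 0.14 e of charge at the transition state.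

Now the energies. What follows is free energy (low modes after Grimme, 1 M) at B3LYP-D3(BJ)/def2-TZVP on geometries from B3LYP-D3(BJ)/def2-SVP in the gas phase, with each barrier counted from the separated molecules, wherever nothing else is named. Across the whole step the calculation gives a reaction energy of -23.8 kcal/mol at B3LYP-D3(BJ)/def2-TZVP//B3LYP-D3(BJ)/def2-SVP in the gas phase, in free energy (low modes after Grimme, 1 M), between the separate, relaxed molecules of the two sides. On the way to the saddle point, the 16.7 kcal/mol of electronic energy to distort partner A, the 9.2 kcal/mol of electronic energy to distort partner B and the electronic interaction energy of -15.6 kcal/mol between them add up to the barrier of 10.3 kcal/mol in electronic energy above the separated molecules at B3LYP-D3(BJ)/def2-SVP in the gas phase. The electronic distortion energy of partner A at B3LYP-D3(BJ)/def2-SVP in the gas phase, 16.7 kcal/mol, is larger than that of partner B, 9.2 kcal/mol. Last of all comes a barrier of 26.7 kcal/mol at B3LYP-D3(BJ)/def2-TZVP//B3LYP-D3(BJ)/def2-SVP in the gas phase, in free energy (low modes after Grimme, 1 M), above the separated molecules. The blind forecast of 30.5 kcal/mol for the barrier in free energy (low modes after Grimme, 1 M) above the separated molecules at B3LYP-D3(BJ)/def2-TZVP//B3LYP-D3(BJ)/def2-SVP in the gas phase came out 3.8 kcal/mol too high. For steps of this kind the more reliable ωB97M-V/def2-TZVP puts the reaction energy about 10 kcal/mol lower than B3LYP-D3(BJ)/def2-TZVP does, which would make it about -34 kcal/mol in free energy for this step. For steps of this kind ωB97M-V/def2-TZVP puts the barrier about 3 kcal/mol higher than B3LYP-D3(BJ)/def2-TZVP does.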